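Notes to self: one saddle point, several barriers. Start with the drawing: `[CH:3]#[N+:5][NH-:8].COC(=O)C[C:4]#[CH:7]>>COC(=O)C[c:4]1[cH:3][n:5][nH:8][cH:7]1`. In `[CH:3]#[N+:5][NH-:8]`, C3 is a terminal carbon with one hydrogen, triple-bonded to the positively charged N5. N5 also carries N8, a nitrogen with one hydrogen and the negative charge. In `[CH:7]#[C:4]CC(=O)OC`, the triple bond runs between C4 and C7. C7 is the terminal carbon with its hydrogen, and C4 carries a methylene group. That methylene group separates C4 from the carbonyl carbon of the methyl ester, so the ester group stands on neither reacting carbon. Two bonds form, C3-C4 and N8-C7. The hydrogens on C3, C7 and N8 all stay where they are in the drawn product. The product `COC(=O)Cc1cn[nH]c1` has a five-membered ring with two adjacent nitrogens, and the methylene group with its ester hangs on a ring carbon.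

As drawn, from left to right, this step is a 1,3-dipolar cycloaddition of a nitrile imine to an alkyne.

Now the questions for this step. How high is its barrier? Counted from which starting point? And how far does the number move when the structures stay fixed and only the level changes?

The setting, unless another is named: electronic energy, ωB97M-V/def2-TZVP//B3LYP-D3(BJ)/def2-SVP, the gas phase, with a barrier measured from the separated molecules. The climb to the saddle point comes out as an 8.4 kcal/mol barrier above the separated molecules, in electronic energy at ωB97M-V/def2-TZVP//B3LYP-D3(BJ)/def2-SVP in the gas phase.

The two molecules also form a complex at the reactant end of the path, and that minimum is a starting point of its own. Seen from there, the saddle point carries a 15.4 kcal/mol barrier above the complex of the two partners, in electronic energy at ωB97M-V/def2-TZVP//B3LYP-D3(BJ)/def2-SVP in the gas phase.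

How far apart do the two zeros lie at the level that made the geometries? Counted from the complex of the two partners the barrier in electronic energy at B3LYP-D3(BJ)/def2-SVP in the gas phase is 9.4 kcal/mol higher than counted from the separated molecules. One caution: in a basis of this size each partner borrows the other's basis functions once the two are close, which lowers the complex and the transition state by a few kcal/mol against the separated molecules (basis-set superposition).

Next, hold the structures and swap the level. One set of structures, the saddle point and the minima on both sides as optimised at B3LYP-D3(BJ)/def2-SVP, gives a barrier in electronic energy above the separated molecules in the gas phase of 5.5 kcal/mol at B3LYP-D3(BJ)/def2-SVP, 6.5 kcal/mol at M06-2X/6-31G(d), 8.3 kcal/mol at ωB97X-D/def2-SVP and 8.4 kcal/mol at ωB97M-V/def2-TZVP. Each of these values can be set against the level that produced the geometries. Set against B3LYP-D3(BJ)/def2-SVP, M06-2X/6-31G(d)//B3LYP-D3(BJ)/def2-SVP moves the barrier, counted from the separated molecules, by 1.0 kcal/mol: the two values count as about the same; both barriers are in electronic energy in the gas phase. Set against B3LYP-D3(BJ)/def2-SVP, ωB97X-D/def2-SVP//B3LYP-D3(BJ)/def2-SVP raises the barrier, counted from the separated molecules, by 2.8 kcal/mol; both barriers are in electronic energy in the gas phase.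

Last, where the step leads. The step has a reaction energy of -104.3 kcal/mol between the minima at the two ends of the path, in electronic energy at ωB97M-V/def2-TZVP//B3LYP-D3(BJ)/def2-SVP in the gas phase. Its path also shows a reaction energy of -101.1 kcal/mol between the minima at the two ends of the path, in electronic energy at B3LYP-D3(BJ)/def2-SVP in the gas phase.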